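`C=C[C:4]([CH:7]=[CH2:6])=[O:8].C[C:3]1=[CH:9]C1`

Six atoms make up the ring in which everything happens: C6, C7, C4 and O8 from the ketone, C3 and C9 from the cyclopropene. The ketone is `C=C[C:4]([CH:7]=[CH2:6])=[O:8]`, a carbonyl group flanked by two vinyl groups, and only one of those vinyl groups takes part. The other partner is `C[C:3]1=[CH:9]C1`, a three-membered ring whose double bond runs between the methyl-bearing C3 and its neighbour C9. The product is `C=C[C:4]1=[CH:7][CH2:6][C@@H:9]2C[C@:3]2(C)[O:8]1`, a six-membered ring containing oxygen, sharing an edge with the cyclopropane that remains.

Reading the drawings side by side gives the bookkeeping. C6-C9 forms. O8-C3 forms. Inside the ketone, C6-C7 drops to a single bond, C7-C4 rises to a double bond, and C4-O8 drops to a single bond. In the small ring, C9-C3 drops to a single bond. The spare vinyl group stays on C4 untouched, and the methyl group stays on C3, now next to the ring oxygen. The calculation follows the exo arrangement of the two partners.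

The drawings leave several things open. How high is the climb? Where along the path does the top lie? Do the carbon-carbon bond and the carbon-oxygen bond close at once, or one after the other?

Two conventions are needed to follow the path. For the energies, energies are given in electronic energy at B3LYP-D3(BJ)/def2-SVP in the gas phase, unless something else is named, and a barrier is counted from the complex of the two partners. For the bonding, the bond orders are of Wiberg's kind, in the IAO basis.

I start at the reactant end and look at the two gaps that have to close, from C6 across to C9 and from O8 across to C3. The calculation gives this starting position: 2% into the stretch of the path in which the bonds change, the electronic energy at B3LYP-D3(BJ)/def2-SVP in the gas phase stands at 8.2 kcal/mol above the complex of the two partners; C6-C9 is 2.57 Å long (bond order 0.07), O8-C3 is 2.58 Å long (0.04).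

The next thing to look at is the top of the profile, and again the same two gaps, since they tell how each end of the ketone fragment stands toward the cyclopropene there. According to the calculation, 33% into that stretch the energy stands at 14.3 kcal/mol; C6-C9 is 2.16 Å long (bond order 0.34), O8-C3 is 2.31 Å long (0.18).

That point is the saddle, and for its place on the path the calculation finds that the transition state comes at 33% of the stretch of the path in which the bonds change.

Now the height. On the path's own energy scale the calculation gives a barrier of 14.3 kcal/mol in electronic energy above the complex of the two partners at B3LYP-D3(BJ)/def2-SVP in the gas phase. With the energy redone on the same geometries, the calculation gives a barrier of 19.0 kcal/mol in electronic energy above the complex of the two partners at ωB97M-V/def2-TZVP//B3LYP-D3(BJ)/def2-SVP in the gas phase.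

What remains is the question of sequence for the two new bonds, which a chemist drawing arrows round the ring cannot read from the arrows. The calculation finds that along the path C6-C9 changes before O8-C3.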